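In `C=[CH:3][CH2:7][NH:2]C(N)=O>>[H]/[C-:7]=[NH+:2]\C(N)=O.C=[CH2:3]`, C3-H7 forms. C7-H7 breaks. C7-C3 breaks too. Sorted by what happens to the bonds, this step stands with steps that start from one molecule, from two public data sets, recomputed alike, in which likewise a carbon-hydrogen bond forms, a carbon-carbon bond breaks, a carbon-hydrogen bond breaks and a carbon-nitrogen single bond becomes a double bond. The sorting looks at the changing bonds and at which of them share an atom, at nothing beyond in the molecule; the members hold up to 10 non-hydrogen atoms. The reactant `C=[CH:3][CH2:7][NH:2]C(N)=O` is a urea with an allyl group on one nitrogen, N2. That nitrogen carries one hydrogen and links the carbonyl carbon of the urea to C7, the methylene carbon of the allyl group. C7 bears two hydrogens, one of them H7, and is bonded to C3, the inner carbon of the vinyl group, which bears one hydrogen and a double bond to the terminal methylene carbon. Breaking C7-C3 splits the molecule into two fragments. At the saddle point C3, C7 and H7 form a three-membered ring, and N2 lies outside it. One fragment is ethene, `C=[CH2:3]`, in which C3 now bears the former H7 where C7 stood. The other is `[H]/[C-:7]=[NH+:2]\C(N)=O`, in which C7-N2 rises to a double bond, with C7 now bearing one hydrogen and a negative formal charge and N2 a positive formal charge. On geometries from B3LYP-D3(BJ)/def2-SVP throughout: electronic energies in the gas phase, with barriers from the minimum at the reactant end of the path. This step's barrier is 87.3 kcal/mol at M06-2X/def2-TZVP and 86.4 kcal/mol at ωB97M-V/def2-TZVP: it moves by -0.9 kcal/mol. Its class, 94 steps computed alike, has a median of -0.3 kcal/mol for that change, with eight of ten from -1.1 kcal/mol to +1.1 kcal/mol: this step lies inside that span. In the median the class hardly moves, by -0.3 kcal/mol: what matters is the allowance; for a next step of this class computed alike, add the class's median to its barrier at M06-2X/def2-TZVP and allow 1.4 kcal/mol either way for the barrier at ωB97M-V/def2-TZVP: of the steps counted, eight of ten or more bear that out. If nothing is added, this step's barrier at M06-2X/def2-TZVP is 0.9 kcal/mol off the one at ωB97M-V/def2-TZVP; the sum with the median, 87.0 kcal/mol, is 0.6 kcal/mol off, within the allowance. This step is itself among the 94 steps counted.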